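Which groups sit at the reacting atoms of this reaction, `C1CC([C:9]2(C3CCC3)[N:8]=[N:6][CH2:5][S:2]2)C1>>C1CC([C-:9](C2CCC2)[S+:2]=[CH2:5])C1.[N:8]#[N:6]`? On C9 you find two cyclobutyl groups and no hydrogen; on C5 you find two hydrogens. As drawn, from left to right, this step is a loss of dinitrogen from a 2,5-dihydro-1,3,4-thiadiazole to a reactive thiocarbonyl ylide, which goes on to a thiirane in the Barton-Kellogg olefination. What is the reactant, then? It is a five-membered ring, `C1CC([C:9]2(C3CCC3)[N:8]=[N:6][CH2:5][S:2]2)C1`, made of one sulfur, two nitrogens and two carbons: S2 is bonded to both C5 and C9, and the link from C5 to C9 on the other side runs through N6 and N8, which share a drawn double bond. Which bonds have to go? Two bonds break, C5-N6 and N8-C9, and each of them joins a ring carbon to a nitrogen. N6 and N8 then stand as a molecule of their own, dinitrogen, `N#N`, drawn with a triple bond. What is new in the other product, `[CH2:5]=[S+:2][C-:9](C1CCC1)C1CCC1`? The five-membered ring is gone and C5-S2 rises to a double bond. S2 now bears a formal positive charge, and C9, with three bonds, bears a formal negative charge. The reactant carries no formal charge; this new species carries two, and they cancel. One level throughout, B3LYP-D3(BJ)/def2-SVP, geometries and harmonic frequencies included; 298.15 K, an ideal gas at 1 atm; in this class one molecule passes through the saddle point; each barrier is taken from the reactant at its lowest located minimum. Three terms lead from the electronic barrier to the free energy of activation: zero-point energy, thermal enthalpy, and minus the temperature times the entropy, each as a change. This step's barrier is 31.3 kcal/mol in electronic energy and 28.1 kcal/mol in free energy: a correction of -3.2 kcal/mol. Taken alone the entropy term amounts to -0.8 kcal/mol; with one molecule, translation is kept and rotation nearly so, and what changes is vibration. The corrections of 36 counted steps of the class have a median of -2.4 kcal/mol; four fifths lie from -3.5 kcal/mol to -1.8 kcal/mol; the step told here lies inside that range. A margin of 1.1 kcal/mol around the electronic barrier less 2.4 kcal/mol took in at least four in five of these steps: keep it for a further step. 31.3 kcal/mol less 2.4 kcal/mol leaves 28.9 kcal/mol; computed: 28.1 kcal/mol; the gap, 0.8 kcal/mol, lies inside the margin.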